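How high is the barrier when the acetyl group of this amide turns about its nitrogen? Here is the drawing: `Cc1ccccc1-n1nnnc1[C@@H:3](c1cncnc1)[N:2]([C:1](C)=[O:4])[CH2:7][c:5]1c(F)ccc(C(F)(F)F)[cH:6]1`. The moving part is C1-N2, the bond joining the acetyl carbon to the nitrogen. The motion is a rotation about the carbon-nitrogen bond of a tertiary amide. C1 carries a methyl group and the oxygen O4, while N2 carries the methine C3 and the methylene C7. C3 holds a pyrimidine ring and a tetrazole ring, whose nitrogen bears a methylphenyl group, and C7 leads to C5 of a benzene ring with a fluorine and a trifluoromethyl group. A neural network potential, OrbMol v2, supplied both geometries and energies.

The forecaster read C1-N2 as an amide bond with partial double-bond character, where turning meant breaking the overlap between the nitrogen lone pair and the carbonyl. The forecaster took an unhindered tertiary acetamide as the reference and looked for what would cut the cost here. The electron-poor rings on the crowded methine C3 seemed to pull density from N2 through the sigma framework and weaken its donation, and the start, with bulky C3 beside the acetyl methyl, seemed strained in a way that twisting would partly relieve. The end looked the more stable, with the methine hydrogen of C3 lying near O4 and the slimmer C7 beside the methyl, free to turn its aryl ring aside. Some contact between the rings and the carbonyl in the start seemed likely to keep that preference modest. At the saddle point the forecaster pictured N2 pyramidalising and losing conjugation, with C1-N2 stretching to a near single-bond value.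

Gas-phase electronic energy is meant, and barriers count from the first minimum, save where noted. The path passes over a saddle point 16.1 kcal/mol above the start in electronic energy, with a barrier of 15.6 kcal/mol in free energy at 298 K, low modes after Grimme. Only one starting conformer was followed. The guess for the barrier in electronic energy, 15.0 kcal/mol, lay 1.1 kcal/mol too low. The end lies 2.0 kcal/mol above the start in electronic energy, and in free energy at 298 K, end minus start is 1.8 kcal/mol. The same path carries a return barrier of 14.1 kcal/mol in electronic energy. The guess for end minus start in electronic energy, -1.5 kcal/mol, lay 3.5 kcal/mol too low. The potential was trained to reproduce ωB97M-V/def2-TZVPD.

The shape comes next, beginning with what faces the oxygen. The side of O4 is held by C7 in the first minimum and by C3 in the second minimum. The torsion O4-C1-N2-C7 goes from about 5° in the first minimum to 65° at the transition state and to about -170° in the second minimum. The torsion angle O4-C1-N2-C3 goes from about 170° in the first minimum to -77° at the transition state and to about -5° in the second minimum. At the transition state C7 and C3 straddle the carbonyl plane and lean toward O4. C1-N2 reads 1.44 Å at the transition state, against 1.38 Å in the first minimum and 1.39 Å in the second minimum. For the axis at the saddle point the guess, 1.44 Å, equals what was computed. The sum of the three bond angles at N2 moves from 359° through about 350° at the transition state to 358°. C1-O4 goes from 1.22 Å in the first minimum to 1.20 Å at the transition state and to 1.22 Å in the second minimum. The fluorinated ring takes part too: N2-C7 turns as well on the way, and C7-C5 turns as well on the way. The dihedral angle N2-C7-C5-C6 reads -104° at the transition state, against about -65° in the first minimum and about -100° in the second minimum. The bond can also turn with the nitrogen pyramid inverted; that saddle point was not computed.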